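Groups at the reacting atoms, read straight off the drawing: `C[C:4]#[N+:7][CH2-:9].N#CC[C:1]1=[CH:6]CCCC1>>C[C:4]1=[N:7][CH2:9][C@:1]2(CC#N)CCCC[C@H:6]12`. As drawn, from left to right, this step is a 1,3-dipolar cycloaddition of a nitrile ylide to an alkene. In the ylide `C[C:4]#[N+:7][CH2-:9]`, C4 carries a methyl group and is triple-bonded to N7, which has the formal plus charge; C9 is a methylene end on N7 and has the formal minus charge. The alkene `N#CC[C:1]1=[CH:6]CCCC1` is a six-membered carbon ring with its double bond between C1 and C6. C1 carries a cyanomethyl group and a ring methylene; C6 carries one hydrogen and a ring methylene. Two bonds form: C4-C6 and C9-C1. C6-C1 drops to a single bond. The carbon-nitrogen triple bond of the ylide becomes a double bond, and both formal charges are gone. New in the product `C[C:4]1=[N:7][CH2:9][C@:1]2(CC#N)CCCC[C@H:6]12` is a five-membered ring holding one nitrogen, fused to the carbocycle. C1 and C6 are the two fusion carbons: C1, now quaternary, is bonded to C9, and C6 is bonded to C4.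

Counted from the separated molecules: electronic energies, gas phase, geometries from B3LYP-D3(BJ)/def2-SVP throughout. The barrier of this step: 15.9 kcal/mol at B3LYP/def2-SVP; 5.3 kcal/mol at B3LYP-D3(BJ)/def2-SVP; the move, -10.6 kcal/mol. The moves of 250 steps computed alike in its class have the median -7.2 kcal/mol; eight of ten of those steps lie between -8.7 kcal/mol and -6.1 kcal/mol: this step lies under the lower end of that span. For a next step computed alike, put the B3LYP-D3(BJ)/def2-SVP barrier at the B3LYP/def2-SVP barrier plus the class's median, allowance 1.5 kcal/mol: eight of ten or more of the steps counted came within the allowance. Taken as it is, this step's barrier at B3LYP/def2-SVP misses the one at B3LYP-D3(BJ)/def2-SVP by 10.6 kcal/mol; adding the median gives 8.7 kcal/mol and leaves 3.4 kcal/mol: outside the allowance. This step is not among the 250 steps counted.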